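Groups at the reacting atoms, straight off the drawing: `C[N+:5](=[CH2:6])[C-:9](C(F)(F)F)[C:1](C1OCCO1)=[O:8]>>C[N:5]1[CH2:6][O:8][C:1](C2OCCO2)=[C:9]1C(F)(F)F`.

The step drawn here, read from left to right, is a ring closure of an acyl azomethine ylide to a 4-oxazoline.

Left side: N5 carries a methyl group and a formal plus charge, and it has a double bond to C6, a methylene end with two hydrogens and no other substituent. The third neighbour of N5 is C9, which bears the formal minus charge and a trifluoromethyl group. C9 is bonded to C1, the carbonyl carbon, and O8 is the carbonyl oxygen, doubly bonded to C1. The remaining substituent on C1 is a dioxolane ring, attached through the ring carbon that stands between the two ring oxygens. The plus and minus charges sit on neighbouring atoms and cancel, making the molecule neutral overall.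

Right side: a neutral molecule with no formal charges. It holds two five-membered rings, the dioxolane and a new one joined to it by a single bond. The new ring runs N5, C6, O8, C1, C9 and back to N5. C6-O8 is the one new bond, and it closes that ring. No bond breaks outright; what is gone is the second bond of two double bonds. N5-C6 drops to a single bond, and C1-O8 drops to a single bond. C9-C1 rises to a double bond, the one double bond of the new ring, with the trifluoromethyl group on C9 and the dioxolane on C1. O8 now has two single bonds, to C1 and C6, and N5 has three, to the methyl group, C6 and C9.

One set of geometries, optimised at B3LYP-D3(BJ)/def2-SVP, serves both levels; by reaction energy is meant the difference between the reactant and the product, each at its lowest located minimum; all energies are electronic energies in the gas phase.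

From M06-2X/def2-TZVP to ωB97M-V/def2-TZVP this step's reaction energy goes from -14.3 kcal/mol to -15.2 kcal/mol: a shift of -0.9 kcal/mol.

For this class (55 counted steps), the shift has a median of -1.2 kcal/mol, eight of ten from -1.5 kcal/mol to -0.7 kcal/mol; this step, one of those counted, lies inside that span.

For a further step in this class, take 1.2 kcal/mol off its reaction energy at M06-2X/def2-TZVP to estimate the one at ωB97M-V/def2-TZVP, allowing 0.5 kcal/mol, that span's farthest reach from its median; the margin is on the shift between the two levels alone, not on how accurate either level is.

For this step the rule yields -14.3 kcal/mol less 1.2 kcal/mol, that is -15.5 kcal/mol, against -15.2 kcal/mol at ωB97M-V/def2-TZVP; the difference, 0.3 kcal/mol, is inside the margin; if the 1.2 kcal/mol is left out, the gap comes to 0.9 kcal/mol.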